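In `[CH2:3]=[O+:8][O-:1].Fc1cccc([CH:9]=[CH2:7])c1>>Fc1cccc([C@@H:9]2[CH2:3][O:8][O:1][CH2:7]2)c1`, two bonds have to be made, C3-C9 and O1-C7, and no drawn bond has to be broken outright. As drawn, from left to right, this step is a 1,3-dipolar cycloaddition of a carbonyl oxide to an alkene.

The left-hand side holds two molecules. The carbonyl oxide is a chain of three heavy atoms: C3 is a methylene carbon with two hydrogens, double-bonded to O8, which bears a formal positive charge, and O1 is the terminal oxygen, with a formal negative charge. The alkene is a styrene with a fluorine meta to the vinyl group: C9 is the vinyl carbon that carries the aryl ring and one hydrogen, and C7 is the terminal methylene carbon. The right-hand side holds one molecule, a saturated five-membered ring with two adjacent oxygens and a fluorinated aryl substituent.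

The new bond C3-C9 joins the carbon end of the carbonyl oxide to the aryl-bearing alkene carbon, and the new bond O1-C7 joins its oxygen end to the methylene end of the alkene. C3-O8 drops to a single bond, and C9-C7 drops to a single bond. The formal charges on O8 and O1 are gone on the product side, where both oxygens are neutral. C9 carries a stereo mark in the drawn product, but it is not a stereocentre: its two ring branches differ only in their atom labels.

Throughout this class two molecules become one; geometries, harmonic frequencies and energies are all computed at B3LYP-D3(BJ)/def2-SVP in the gas phase; both reaction energies are taken between the separate, relaxed molecules of the two sides, the reactant side's energy being taken off the product side's; each species counts as an ideal gas at 1 atm, 298.15 K. The correction of this step is +18.2 kcal/mol: its reaction energy is -64.6 kcal/mol in electronic energy and -46.4 kcal/mol in free energy. +14.1 kcal/mol is the entropy term by itself: two freely moving molecules have become one, which trades translation and rotation for vibration; the rest of the correction, +4.1 kcal/mol, is zero-point energy and thermal enthalpy. Over 22,021 computed steps of every class in which two molecules become one (up to 28 non-hydrogen atoms), around a median of +18.1 kcal/mol, four in five of the corrections lie from +16.1 kcal/mol to +19.7 kcal/mol; for a similar step of a class not counted here: add 18.1 kcal/mol to its electronic reaction energy; margin 2.0 kcal/mol. The margin is too narrow for some kinds of joining, though, whose correction is only about 15 kcal/mol. Within the class, over 241 counted steps, the correction has its median at +17.9 kcal/mol; +17.2 kcal/mol to +18.6 kcal/mol holds four of five; this step's own correction lies inside that range. The finer rule puts the reaction energy in free energy of a further step of the class at its electronic reaction energy plus 17.9 kcal/mol, margin 0.7 kcal/mol, as far as that range reaches from the median; both margins are on the correction between the two kinds of energy, neither on the level's own error. Worked on this step, the rule by the count of molecules gives -46.5 kcal/mol; computed: -46.4 kcal/mol; 0.1 kcal/mol apart, inside the count's margin of 2.0 kcal/mol. By the class's median, -64.6 kcal/mol plus 17.9 kcal/mol, the estimate for this step is -46.7 kcal/mol: a gap of 0.3 kcal/mol to the computed -46.4 kcal/mol, inside the class's margin of 0.7 kcal/mol; here the coarser rule comes nearer.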